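Question: how high is the barrier for the ring closure `[H]/[N:3]=[O+:6]/[CH2-:2].C[C:5](N)=[CH2:4]>>C[C:5]1(N)[CH2:4][NH:3][O:6][CH2:2]1`, how long are the two forming bonds at its transition state, and where on the path does that transition state lie?

On seeing the structures, the forecaster thought of a cycloaddition between a three-atom unit centred on a positively charged oxygen and an alkene that carries an amino group. The forecaster reasoned that the positive charge on the central oxygen should make both ends of the three-atom unit eager for electrons. It reasoned that the amino group would push electron density onto the terminal alkene carbon. The frontier orbitals of the two molecules were therefore expected to lie close in energy, and the barrier was expected to be low. The forecaster argued that the attack of the terminal alkene carbon on nitrogen should be the more advanced of the two bond formations. The bond to the substituted alkene carbon was expected to trail it, so that this second contact would be the longer one at the saddle point. The forecaster concluded that a low barrier on the way to a much more stable ring should put the transition state early, and it expected both forming bonds still to be long against their final lengths.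

Now the structures as drawn, with their names: partner A is `[H]/[N:3]=[O+:6]/[CH2-:2]`, which bears C2, N3 and O6, and partner B is `[CH2:4]=[C:5](C)N`, which bears C4 and C5. In partner A the oxygen O6 stands between the methylene carbon C2 and the nitrogen N3, which bears one hydrogen. In partner B the carbon C5 holds a methyl group and an amino group, and C4 is the methylene end of the double bond. The bond C5-C2 forms and the bond C4-N3 forms. These two new bonds join the molecules into the product `CC1(N)CNOC1`, a ring of five atoms in which oxygen and nitrogen are neighbours.

The geometry of the saddle point comes next, starting with the carbon-carbon contact. The optimised structure has C5-C2 measuring 2.43 Å at the transition state, to be set beside C5-C2 measuring 1.55 Å at the product end of the path. The blind forecast of 2.65 Å for C5-C2 at the transition state was 0.22 Å too long. The contact between carbon and nitrogen is the other one to ask about. Here the saddle point shows C4-N3 measuring 2.44 Å, while the closed ring has C4-N3 measuring 1.48 Å at the product end of the path. On this distance, the blind forecast of 2.15 Å for C4-N3 at the transition state was 0.29 Å too short.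

How much bonding do these distances carry? A convention is needed for that: by bond order is meant the Wiberg bond order in the IAO basis, by charge the IAO charge, at B3LYP-D3(BJ)/def2-SVP. In the calculation, the bond order of C5-C2 at the transition state, 0.22, and that of C4-N3, 0.25, are about the same. Counted against the product, the two forming bonds have made 24% of their change in bond order on average at the transition state. As to the place of the saddle point on the path, the blind forecast that the transition state would be early holds: the transition state is early.

What remains is the energy, and the convention for it is this: unless something else is named, an energy here is an electronic energy at ωB97M-V/def2-TZVP on geometries from B3LYP-D3(BJ)/def2-SVP in the gas phase, and a barrier is counted from the separated molecules. The orbital energies of the two molecules bear on the question, and the gap from the HOMO of partner B to the LUMO of partner A at B3LYP-D3(BJ)/def2-SVP, 3.7 eV, is smaller than the gap from the HOMO of partner A to the LUMO of partner B at B3LYP-D3(BJ)/def2-SVP, 6.8 eV. The geometry-optimisation method itself yields a barrier in electronic energy above the separated molecules at B3LYP-D3(BJ)/def2-SVP in the gas phase that comes to -0.1 kcal/mol. A second functional on the same geometries leads to a barrier in electronic energy above the separated molecules at M06-2X/def2-TZVP//B3LYP-D3(BJ)/def2-SVP in the gas phase that comes to 2.7 kcal/mol. The reference method then gives a barrier in electronic energy above the separated molecules at ωB97M-V/def2-TZVP//B3LYP-D3(BJ)/def2-SVP in the gas phase that comes to 2.6 kcal/mol. The blind forecast of 6.0 kcal/mol for the barrier in electronic energy above the separated molecules at ωB97M-V/def2-TZVP//B3LYP-D3(BJ)/def2-SVP in the gas phase was 3.4 kcal/mol too high.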